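In `CC(C)CC[S@H+:1][SiH2-:3]>>CC(C)CC[S:1][SiH3:3]` one bond breaks, S1-H1, and one new bond forms, Si3-H1. On the left S1 carries a formal positive charge and Si3 a formal negative charge; on the right both atoms are formally neutral. Si3 holds two hydrogens in the reactant and three in the product, with the former H1 as the third. The carbon chain stays on S1 on both sides.

The step drawn here, read from left to right, is a shift of a hydrogen from sulfur to silicon in the Lewis adduct of a silylene with a single thiol molecule, the second half of the insertion into the S-H bond, computed in the gas phase.

How high is the barrier of this step, and which of several numbers is meant by that word? What becomes of the number when the kind of energy is changed, when the level of theory is changed, and when a medium surrounds the molecule?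

Energies are given in electronic energy at ωB97M-V/def2-TZVP//B3LYP-D3(BJ)/def2-SVP in the gas phase and a barrier is counted from the reactant at its lowest located minimum, unless something else is named. For the saddle point between these two structures, the calculation finds a barrier that comes to 19.5 kcal/mol above the reactant at its lowest located minimum, in electronic energy at ωB97M-V/def2-TZVP//B3LYP-D3(BJ)/def2-SVP in the gas phase.

Now the kind of energy, one term at a time. With zero-point energy the step has a barrier that comes to 17.3 kcal/mol above the reactant at its lowest located minimum, in electronic energy with zero-point energy at ωB97M-V/def2-TZVP//B3LYP-D3(BJ)/def2-SVP in the gas phase. The enthalpy of activation is the enthalpy of the saddle point minus the enthalpy of the reactant. The step shows a barrier that comes to 17.2 kcal/mol above the reactant at its lowest located minimum, in enthalpy at ωB97M-V/def2-TZVP//B3LYP-D3(BJ)/def2-SVP in the gas phase.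

What does free energy make of the same saddle point? The harmonic treatment gives a barrier that comes to 17.2 kcal/mol above the reactant at its lowest located minimum, in free energy (harmonic, 1 atm) at ωB97M-V/def2-TZVP//B3LYP-D3(BJ)/def2-SVP in the gas phase. With the other standard state the step has a barrier that comes to 17.2 kcal/mol above the reactant at its lowest located minimum, in free energy (harmonic, 1 M) at ωB97M-V/def2-TZVP//B3LYP-D3(BJ)/def2-SVP in the gas phase. The treatment of the low modes comes next, with a barrier that comes to 17.4 kcal/mol above the reactant at its lowest located minimum, in free energy (low modes after Grimme, 1 atm) at ωB97M-V/def2-TZVP//B3LYP-D3(BJ)/def2-SVP in the gas phase. Its partner on the other standard state is a barrier that comes to 17.4 kcal/mol above the reactant at its lowest located minimum, in free energy (low modes after Grimme, 1 M) at ωB97M-V/def2-TZVP//B3LYP-D3(BJ)/def2-SVP in the gas phase.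

What happens if the structures stay as they are and only the method for the energy is exchanged? Keeping the structures of the saddle point and of the minima on both sides as B3LYP-D3(BJ)/def2-SVP gave them, the barrier in electronic energy above the reactant at its lowest located minimum in the gas phase is 16.1 kcal/mol at B3LYP-D3(BJ)/def2-SVP, 18.3 kcal/mol at M06-2X/def2-TZVP, 17.4 kcal/mol at ωB97X-D/def2-SVP, 18.5 kcal/mol at ωB97X-D/def2-TZVP and 19.5 kcal/mol at ωB97M-V/def2-TZVP.

How far does each of these lie from the level of the geometry? With B3LYP-D3(BJ)/def2-SVP as the reference, M06-2X/def2-TZVP//B3LYP-D3(BJ)/def2-SVP gives a barrier, counted from the reactant at its lowest located minimum, that is 2.2 kcal/mol higher, in electronic energy in the gas phase. For the range-separated functional on the smaller basis, with B3LYP-D3(BJ)/def2-SVP as the reference, ωB97X-D/def2-SVP//B3LYP-D3(BJ)/def2-SVP gives a barrier, counted from the reactant at its lowest located minimum, that is 1.3 kcal/mol higher, in electronic energy in the gas phase. On the larger basis, with B3LYP-D3(BJ)/def2-SVP as the reference, ωB97X-D/def2-TZVP//B3LYP-D3(BJ)/def2-SVP gives a barrier, counted from the reactant at its lowest located minimum, that is 2.4 kcal/mol higher, in electronic energy in the gas phase.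

And what does a surrounding continuum do to the climb? Two solvents remain, each in two models. The barrier, counted from the reactant at its lowest located minimum, rises by 4.6 kcal/mol on the way from the gas phase into a conductor-like polarizable continuum model of acetonitrile, at B3LYP-D3(BJ)/def2-SVP, in electronic energy. With the other model of that solvent, the barrier, counted from the reactant at its lowest located minimum, rises by 4.2 kcal/mol on the way from the gas phase into the SMD (solvation model based on density) continuum model of acetonitrile, at B3LYP-D3(BJ)/def2-SVP, in electronic energy. The barrier, counted from the reactant at its lowest located minimum, rises by 2.4 kcal/mol on the way from the gas phase into a conductor-like polarizable continuum model of toluene, at B3LYP-D3(BJ)/def2-SVP, in electronic energy. Again with the other model, the barrier, counted from the reactant at its lowest located minimum, rises by 1.8 kcal/mol on the way from the gas phase into the SMD (solvation model based on density) continuum model of toluene, at B3LYP-D3(BJ)/def2-SVP, in electronic energy.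

Where does the step lead? The path ends on a reaction energy of -43.4 kcal/mol between the minima at the two ends of the path, in electronic energy at B3LYP-D3(BJ)/def2-SVP in the gas phase. The step has a reaction energy of -44.9 kcal/mol between the minima at the two ends of the path, in electronic energy at ωB97M-V/def2-TZVP//B3LYP-D3(BJ)/def2-SVP in the gas phase.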